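`O=C(C(F)(F)F)[C:3]#[N+:2][S-:9].C[CH:7]=[O:8]`

A trifluoroacetyl group is bonded to C3 and a methyl group to C7 in the reaction before you: `O=C(C(F)(F)F)[C:3]#[N+:2][S-:9].C[CH:7]=[O:8]>>C[C@H:7]1[S:9][N:2]=[C:3](C(=O)C(F)(F)F)[O:8]1`. The step drawn here, read from left to right, is a 1,3-dipolar cycloaddition of a nitrile sulfide to a carbonyl group. What are the two molecules? In the nitrile sulfide, C3 is joined by a triple bond to N2, which carries the formal positive charge, and S9, bonded to N2, carries the formal negative charge. The partner is acetaldehyde, with a hydrogen beside the methyl group on C7 and a double bond between C7 and O8. Which bonds change? Two bonds form: C3-O8 ties the carbon end of the nitrile sulfide to the aldehyde oxygen, and S9-C7 ties its sulfur end to the aldehyde carbon. O8-C7 drops to a single bond, and C3-N2 is drawn as a double bond in the product. What is new there? You get a five-membered ring with no formal charges, in which C7 now bears both S9 and O8, and C3 bears O8 beside its trifluoroacetyl group. Barriers from the separated molecules, in electronic energy, in the gas phase, on geometries optimised at B3LYP-D3(BJ)/def2-SVP. At M06-2X/def2-TZVP this step's barrier is 7.3 kcal/mol, at ωB97M-V/def2-TZVP 5.4 kcal/mol: a move by -1.9 kcal/mol. Its class, 49 steps computed alike, has a median of -1.9 kcal/mol for that change, with eight of ten from -2.5 kcal/mol to -1.4 kcal/mol: this step lies inside that span. Add the class's median to a barrier at M06-2X/def2-TZVP: in eight of ten or more of these steps the sum lay within 0.6 kcal/mol of the barrier at ωB97M-V/def2-TZVP; on a next step of the class allow for as much. If nothing is added, this step's barrier at M06-2X/def2-TZVP is 1.9 kcal/mol off the one at ωB97M-V/def2-TZVP; the class's median added gives a sum of 5.4 kcal/mol, 0.0 kcal/mol away: within the allowance. This step belongs to the 49 steps counted.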